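Student: What has to happen in this step: `c1c2c(sc(NC(N(c3[c:9]ccc4C(=O)N5CCCC[C@H]5c34)C[CH:8]=[CH2:3])=O)n2)ccc1>>c12ccccc2sc(NC(N2C[C@@H:8]([CH2:3])[c:9]3ccc4c(c23)[C@@H]2CCCCN2C4=O)=O)n1`?

Tutor: How far apart are C8 and C9 at the transition state, and how high is the barrier there? Let us read the drawing carefully before we reach either answer. In the reactant, C9 is the ring carbon that carries the unpaired electron. It is bonded to the ring carbon that bears a nitrogen. That nitrogen carries the allyl group, and it also carries the urea carbonyl. Within the allyl group, C8 is the inner alkene carbon, with one hydrogen, and C3 is the terminal alkene carbon. Read left to right, the step is a five-membered ring closure by an aryl radical onto an allyl group.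

Now compare the two sides of the drawing. One bond forms, C8-C9, and no bond is drawn as breaking. C3-C8 becomes a single bond, and in the product C3 is a methylene end that carries the unpaired electron.

This leaves some open questions. How long is the forming bond at the saddle point? Has C3-C8 changed much there? What does the step cost in energy, and where does the product lie?

Take the forming bond. The calculation yields C8-C9 at 2.35 Å in the transition state, against a C8-C9 distance of 1.52 Å at the path's end.

Next, the alkene bond. Its length appears as a C3-C8 distance of 1.32 Å at the path's start, a C3-C8 distance of 1.34 Å at the saddle and a C3-C8 distance of 1.48 Å at the product end of the path.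

Now the energy, with one convention: the measure is gas-phase electronic energy, from the minimum on the reactant side. The neural network potential OrbMol v2 produced coordinates and energies.

How high is the climb? This step has a barrier of 2.2 kcal/mol. The path began from one starting conformer.

And the product side? The step comes with a -36.5 kcal/mol reaction energy, from the first minimum to the last. The potential aims to copy ωB97M-V/def2-TZVPD.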